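`C[O-:3].C=C[CH2:1][F:9]`

Let us put the two bonds on the board to begin with. O3-C1 forms, and C1-F9 breaks. That is the whole list of changes, and both of them meet at one carbon.

Now the structures. Our first partner is `C[O-:3]`, where O3 carries the formal negative charge and is bonded to a single methyl group. Our second partner is `C=C[CH2:1][F:9]`. Here C1 is a methylene carbon, it holds F9, and its other carbon neighbour is part of a vinyl group. On the product side we draw `C=C[CH2:1][O:3]C`, an ether in which O3 now sits between the methyl group and C1, and next to it `[F-:9]`, which has taken the negative charge with it. The vinyl group is drawn the same on both sides of the arrow.

What do we want to know? How high is the climb? Where on the path does the transition state lie? Is there one stage or are there several? And at the top, which of the two changing bonds has come further?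

We need conventions on the board, so we write them down once. For the energies, the level is B3LYP-D3(BJ)/ma-def2-SVP (with p functions on hydrogen) in a conductor-like polarizable continuum model of acetonitrile and the energies are given in electronic energy, unless something else is named; a barrier is counted from the complex of the two partners; the geometries were optimised in that medium too. For the bonds, the bond orders are of Wiberg's kind, in the IAO basis.

We start at the reactant end and look at C1, with O3 on one side and F9 on the other. How long are the two contacts there, and what does the energy say? In the calculation, at 4% of the stretch of the path in which the bonds change the electronic energy at B3LYP-D3(BJ)/ma-def2-SVP (with p functions on hydrogen) in a conductor-like polarizable continuum model of acetonitrile is 3.5 kcal/mol above the complex of the two partners, with O3-C1 at 2.64 Å (bond order 0.05), C1-F9 at 1.45 Å (0.77).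

Next we want the top of the profile. As for its place, the transition state lies at 46% of the stretch of the path in which the bonds change. We keep our eyes on the same two distances at C1, and the computed path shows that at 46% of the stretch of the path in which the bonds change the electronic energy at B3LYP-D3(BJ)/ma-def2-SVP (with p functions on hydrogen) in a conductor-like polarizable continuum model of acetonitrile is 10.8 kcal/mol above the complex of the two partners, with O3-C1 at 2.14 Å (bond order 0.30), C1-F9 at 1.80 Å (0.43). On the question of the two bonds at this geometry, at the transition state, C1-F9 is further along than O3-C1. We can also ask where each bond passes its own midpoint: C1-F9 is half changed at 48% of the stretch of the path in which the bonds change, and O3-C1 is half changed at 60% of that stretch. On the character of the saddle point, judged by how far the bond changes have come, the transition state is early. And for the shape of the whole profile, the path runs in one stage.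

Now we walk on to the product end. What to look at here is the ether oxygen at C1 and the distance to the departing F9. Near the end of the stretch, at 96% of the stretch of the path in which the bonds change the electronic energy at B3LYP-D3(BJ)/ma-def2-SVP (with p functions on hydrogen) in a conductor-like polarizable continuum model of acetonitrile is 18.3 kcal/mol below the complex of the two partners, with O3-C1 at 1.52 Å (bond order 0.86), C1-F9 at 2.39 Å (0.04).

That leaves the height of the climb, which we write in the corner of the board. The optimised structures give a barrier of 10.8 kcal/mol in electronic energy above the complex of the two partners at B3LYP-D3(BJ)/ma-def2-SVP (with p functions on hydrogen) in a conductor-like polarizable continuum model of acetonitrile. Single points on the same geometries yield a barrier of 13.8 kcal/mol in electronic energy above the complex of the two partners at ωB97M-V/def2-TZVP//B3LYP-D3(BJ)/ma-def2-SVP (with p functions on hydrogen) in a conductor-like polarizable continuum model of acetonitrile.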